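`[CH3:8][C:2]#[CH:7].O=[CH:1][NH:6]O`

Two bonds have to be made, C7-C1 and H8-N6, and two have to be broken, N6-C1 and C8-H8. The partners are propyne, `[CH3:8][C:2]#[CH:7]`, and the hydroxylated formamide `O=[CH:1][NH:6]O`. In propyne the methyl carbon C8 carries H8 and is attached to C2, which is triply bonded to the terminal carbon C7. In the amide the formyl carbon C1 is bonded to N6, and N6 bears a hydroxyl group. The products are the allenyl aldehyde `O=[CH:1][CH:7]=[C:2]=[CH2:8]` and hydroxylamine, `O[NH2:6]`. The formyl group is therefore handed from N6 to C7, while H8 travels from C8 to N6. Within the three-carbon chain, C8-C2 rises to a double bond and C2-C7 drops to a double bond, which turns the alkyne into an allene. Traced around, the atoms C1, C7, C2, C8, H8 and N6 make up the ring of six atoms of the transition state.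

Three questions remain open. Where on the path does the transition state lie? How high is it? Do the four bonds change together or one after the other?

Two conventions come before any number: charges are IAO charges and bond orders are Wiberg bond orders in the IAO basis, and energies are given in electronic energy at B3LYP-D3(BJ)/def2-SVP in the gas phase, unless something else is named, and a barrier is counted from the complex of the two partners.

The walk begins at the reactant end of the stretch, where the things to look at are the two gaps that must close and the two bonds that are still in place. According to the calculation, 2% into the stretch of the path in which the bonds change, the electronic energy at B3LYP-D3(BJ)/def2-SVP in the gas phase stands at 20.9 kcal/mol above the complex of the two partners; C7-C1 is 2.35 Å long (bond order 0.08), H8-N6 is 2.00 Å long (0.04), N6-C1 is 1.38 Å long (1.16), C8-H8 is 1.10 Å long (0.89).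

The next thing to locate is the top of the profile. On this path the transition state comes at 25% of the stretch of the path in which the bonds change, and judged by how far the bond changes have come, the transition state is central. The calculation gives a barrier of 48.8 kcal/mol in electronic energy above the complex of the two partners at B3LYP-D3(BJ)/def2-SVP in the gas phase. A single-point energy on the same geometry yields a barrier of 52.9 kcal/mol in electronic energy above the complex of the two partners at ωB97M-V/def2-TZVP//B3LYP-D3(BJ)/def2-SVP in the gas phase.

Now the sequence. The hydrogen H8 sits between the carbon it leaves and the nitrogen it joins, and here along the path C8-H8 and H8-N6 change together. The other bond at nitrogen is the one to the formyl carbon. Set against the hydrogen transfer, along the path N6-C1 lags behind H8-N6. In positions on the path, H8-N6 reaches half of its change at 25% of the stretch of the path in which the bonds change, whereas N6-C1 reaches half of its change at 45% of that stretch. As for the overall shape, the path runs in one stage.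

What is left to inspect is the product end of the stretch: the new link between the formyl carbon and the allene, the new bond from nitrogen to hydrogen, and the distance by which hydroxylamine has moved away from C1. There, 100% into the stretch of the path in which the bonds change, the electronic energy at B3LYP-D3(BJ)/def2-SVP in the gas phase stands at 14.8 kcal/mol above the complex of the two partners; C7-C1 is 1.51 Å long (bond order 0.96), H8-N6 is 1.03 Å long (0.91), N6-C1 is 2.38 Å long (0.17), C8-H8 is 2.71 Å long (0.01).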